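What does exchanging the 4-pyridyl group for a fluoro group do to the cycloaddition of a methoxyfuran with an aldehyde, at the barrier and at the transition state?

Both reactions share the furan `CO[c:9]1[cH:2][cH:1]o[cH:4]1`, whose methoxy group stands on C9, and C9 is bonded to C2 and to the reacting atom C4. The other reacting atom of the furan, C1, is bonded to C2 and to the ring oxygen. The 4-pyridyl aldehyde is `c1cc(C[CH:6]=[O:7])ccn1` and the fluoro aldehyde is `FC[CH:6]=[O:7]`. In each, the aldehyde carbon C6 carries a methylene group, and the one change sits on that methylene: a pyridine ring in one member, a fluorine atom in the other. The changed group thus stands on the carbon next to the reacting atom C6, and on no reacting atom itself. The two reactions are drawn as `CO[c:9]1[cH:2][cH:1]o[cH:4]1.c1cc(C[CH:6]=[O:7])ccn1>>CO[C:9]1=[CH:2][C@@H:1]2O[C@H:4]1[O:7][C@H:6]2Cc1ccncc1` and `CO[c:9]1[cH:2][cH:1]o[cH:4]1.FC[CH:6]=[O:7]>>CO[C:9]1=[CH:2][C@@H:1]2O[C@H:4]1[O:7][C@H:6]2CF`. In each, C1-C6 and C4-O7 form, C6-O7 drops to a single bond and C2-C9 rises to a double bond.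

The forecaster reasoned that the furan would supply the electrons. It reasoned that the rate would depend mainly on how electrophilic the aldehyde carbonyl was. The fluorine should pull density from C6 and O7 and should lower the carbonyl acceptor orbital. The pyridine ring should act more weakly through the saturated carbon, and its larger size should cost a little. The forecaster expected the fluoro member to have the lower barrier, and it guessed a size for the gap.

What follows is electronic energy at ωB97M-V/def2-TZVP on geometries from B3LYP-D3(BJ)/def2-SVP in the gas phase, with each barrier counted from the separated molecules, wherever nothing else is named. The blind forecast that the fluoro member would have the lower barrier holds: the barrier in electronic energy above the separated molecules at ωB97M-V/def2-TZVP//B3LYP-D3(BJ)/def2-SVP in the gas phase for the fluoro member, 20.9 kcal/mol, is lower than that for the 4-pyridyl member, 23.4 kcal/mol. On the size of the gap, the blind forecast of 2.0 kcal/mol for the gap by which the fluoro member would lie below the other, both barriers taken in electronic energy above the separated molecules at ωB97M-V/def2-TZVP//B3LYP-D3(BJ)/def2-SVP in the gas phase, came out 0.5 kcal/mol too small, which counts as a hit. Between the two members, the barrier in electronic energy above the separated molecules at ωB97M-V/def2-TZVP//B3LYP-D3(BJ)/def2-SVP in the gas phase of the 4-pyridyl member lies 2.5 kcal/mol above that of the fluoro member.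

The next question concerns the two transition states. Bond orders are Wiberg bond orders in the IAO basis and charges are IAO charges, at B3LYP-D3(BJ)/def2-SVP. The transition state of each member is exo, with the reacting atoms in a ring of six atoms. The changed group stands next to C6. The bond to ask about next is C1-C6, then C4-O7. Across both bonds and their end atoms, the two members are about the same in the C1-C6 distance, the C4-O7 distance, the charge on C1, the charge on C4, the charge on C6 and the charge on O7, all at the transition state.

How evenly do the two bonds form within each member? At the transition state of the 4-pyridyl member, C1-C6 is further along than C4-O7, and C1-C6 is further along than C4-O7 at the transition state of the fluoro member. Where on the path does each transition state stand? The transition state is central in both members.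

Where does the step end? The reaction energy in electronic energy between the separate, relaxed molecules of the two sides at ωB97M-V/def2-TZVP//B3LYP-D3(BJ)/def2-SVP in the gas phase for the fluoro member, -7.5 kcal/mol, is lower than that for the 4-pyridyl member, -5.6 kcal/mol.

A second pair of barriers comes from the method of the geometries: the barrier in electronic energy above the separated molecules at B3LYP-D3(BJ)/def2-SVP in the gas phase for the 4-pyridyl member, 20.8 kcal/mol, is higher than that for the fluoro member, 18.1 kcal/mol.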